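How far does the barrier of this step depend on the kind of calculation behind it, and what do I allow for on the next step of its class?

Let us start from the drawing and read off which groups sit on and next to the reacting atoms: `C[Si:8](C)(C)[CH2:4][C:2](c1ccc(Cl)cc1)=[O:1]>>C[Si:8](C)(C)[O:1][C:2](c1ccc(Cl)cc1)=[CH2:4]`. As drawn, from left to right, this step is a 1,3-shift of a silyl group from carbon to oxygen.

The reactant, `C[Si:8](C)(C)[CH2:4][C:2](=[O:1])c1ccc(Cl)cc1`, is a ketone. Its carbonyl carbon C2 carries a double bond to O1, a single bond to C4 and a single bond to an aromatic ring, and that ring bears a chlorine atom para to C2. C4 is a methylene carbon: it has two hydrogens, the bond to C2 and the bond to Si8. Si8 sits on C4 and carries three methyl groups as well, which gives silicon four carbon neighbours. O1 has C2 as its sole neighbour in the reactant. Reading along the chain, silicon stands on the carbon next to the carbonyl carbon, and the oxygen stands at the other end, with C4 and C2 between Si8 and O1. Neither molecule carries a formal charge.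

Now the bonds. Si8-O1 forms, and Si8-C4 breaks. C4-C2 rises to a double bond, and C2-O1 drops to a single bond. The three methyl groups stay on Si8 throughout, and the chlorine-bearing ring stays on C2, with no bond of that ring among those that change.

The product is `[CH2:4]=[C:2]([O:1][Si:8](C)(C)C)c1ccc(Cl)cc1`. What is new in it is the Si8-O1 bond and the double bond between C2 and C4: O1 now bears Si8 and C2, C4 is a terminal methylene with its two hydrogens, and C2 bears O1, C4 and the ring.

On geometries from B3LYP-D3(BJ)/def2-SVP throughout: electronic energies in the gas phase, with barriers from the reactant at its lowest located minimum. This step's barrier reads 33.7 kcal/mol at B3LYP-D3(BJ)/def2-SVP and 30.0 kcal/mol at ωB97M-V/def2-TZVP, a move by -3.7 kcal/mol. That move has a median of -3.5 kcal/mol in its class (118 steps computed alike) and runs from -4.1 kcal/mol to -2.7 kcal/mol in eight of ten: this step lies inside that span. Add the class's median to a barrier at B3LYP-D3(BJ)/def2-SVP: in eight of ten or more of these steps the sum lay within 0.8 kcal/mol of the barrier at ωB97M-V/def2-TZVP; on a next step of the class allow for as much. For this step the sum is 30.2 kcal/mol and the barrier at ωB97M-V/def2-TZVP 30.0 kcal/mol: 0.2 kcal/mol apart, within the allowance; without the median added the miss is 3.7 kcal/mol; this step is itself among the 118 steps counted.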